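Start with the groups on the reacting atoms, read straight off `COC(=O)[C@:4]12C(C)(C)C[C@H:5]([CH:2]=[CH:1]1)[O:9][C:8]2=O>>COC(=O)[C:4]1=[CH:1][CH:2]=[CH:5]CC1(C)C.O=[C:8]=[O:9]`. C4 is a quaternary bridgehead carbon that bears the methyl ester group, and its other three neighbours are C1, C8 and the ring carbon with the two methyl groups. C5, the other bridgehead, bears one hydrogen, and its other neighbours are C2, O9 and a ring methylene group. That methylene group links C5 to the dimethyl carbon, and the dimethyl carbon is bonded to C4. C1 and C2 each bear one hydrogen and share the ring double bond. C8 is a carbonyl carbon: doubly bonded to an oxygen with no label, singly bonded to O9 and C4.

As drawn, from left to right, this step is a retro-Diels-Alder loss of carbon dioxide from the bicyclic adduct of a 2-pyrone and an alkene.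

Skeleton, for later reference. The reactant `COC(=O)[C@@]12C=C[C@@H](CC1(C)C)OC2=O` has two bridgeheads linked by three bridges of two atoms each: the alkene carbons, the carbonyl carbon with the ring oxygen, and the methylene with the dimethyl carbon. Each pair of bridges closes a six-membered ring.

Now the bond changes, reading left to right. Two bonds break, and no new connection between atoms appears. C4-C8 breaks, and C5-O9 breaks. The two differ in kind: C4-C8 is a carbon-carbon bond from the quaternary carbon to the carbonyl carbon, and C5-O9 is a carbon-oxygen bond from the bridgehead that bears hydrogen to the ring oxygen. That cuts the whole carbonyl-oxygen bridge out of the bicycle. O9-C8 rises to a double bond, and C8 then carries two double bonds to oxygen, which is `O=C=O`.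

In the ring left behind, C4-C1 rises to a double bond, C2-C5 rises to a double bond, and C1-C2 drops to a single bond. The new diene runs along C4, C1, C2 and C5, with the ester group still on C4 and the hydrogen still on C5. The ring of `COC(=O)C1=CC=CCC1(C)C` is six-membered, holds two double bonds, and has the methylene and the dimethyl carbon as its other two members.

The shape at the transition state is s-trans: the non-reacting carbonyl group on C4 has its oxygen on the side of its bond to C4 away from the forming double bond C4-C1. What remains to ask is where on the path the saddle point of this step lies, and where that places it among its class.

Energies are electronic, at B3LYP-D3(BJ)/def2-SVP in the gas phase, counted from the minimum at the reactant end of the path; how far a bond has come means the share made of its change in Wiberg bond order between the path's two ends. 28.7 kcal/mol up to the saddle point, -14.8 kcal/mol from end to end of the path. The saddle point has C4-C8 at 1.83 Å (bond order 0.55) and C5-O9 at 2.13 Å (bond order 0.28). 54%: so far, on the mean, the two breaking bonds have come at the saddle point; over 246 steps of the class, computed alike, the median is 54%, and the middle eight tenths run from 53% to 55%: this step lies at that median. Halved at the median of their reaction energies, -9.5 kcal/mol, these steps show a median of 54% at the saddle points of the more downhill half and of 54% in the other half: within a point of each other: in this class the two halves do not part; this step is of the more downhill half. Its class beside two others computed alike, in the order of their median reaction energies; each gives that median and the median of how far the bonds have come at the saddle points: a 1,3-dipolar cycloaddition of an azomethine imine to an alkyne, 58 steps: -58.4 kcal/mol, 24%; this step's class, 246 steps: -9.5 kcal/mol, 54%; a Cope rearrangement, 509 steps: -2.0 kcal/mol, 49%. Over the steps of this step's class the bond in C4-C8's place is the further along at the saddle point in 0 of every 100, the one in C5-O9's place in 100; in 0 the two are level or no call can be made; in this step C5-O9 is the further along. A next step of this step's class has one point to allow for around the class's median: eight of ten or more of its steps keep within that.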